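`C[CH2:9][N:3]=[CH2:4]`

Question: what does replacing the hydrogen on C9 by a methyl group do to the barrier for loss of the hydrogen molecule from an imine, and what does each transition state look like?

Start from the structures as drawn. The hydrogen member is `C[CH2:9][N:3]=[CH2:4]`, the methyl member `C[CH:9](C)[N:3]=[CH2:4]`. In both, C9 is bonded to N3, and N3 is doubly bonded to the methylene carbon C4. C9 carries H9 and C4 carries H4. The reaction is `C[CH2:9][N:3]=[CH2:4]>>C[CH:9]=[N+:3]=[CH-:4].[H][H]`. C9-H9 breaks, C4-H4 breaks, and H4-H9 forms. The varied group sits directly on C9, an atom that gives up a bond. In the hydrogen member C9 bears one methyl group and one further hydrogen. In the methyl member C9 bears two methyl groups.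

The forecaster reasoned that the bond from C9 to H9 would be weaker on the more substituted carbon, since two alkyl groups should support the character developing on C9 better than one. It reasoned further that a second methyl group would stabilise the developing double bond from C9 to the nitrogen, and that part of this help should already appear at the transition state. The forecaster expected the extra group to get in the way very little. It therefore expected the methyl member to have the lower barrier, and the difference should be a small one.

For the energies, unless something else is named, an energy here is an electronic energy at ωB97M-V/def2-TZVP on geometries from B3LYP-D3(BJ)/def2-SVP in the gas phase, and a barrier is counted from the minimum at the reactant end of the path. On the direction, the blind forecast that the methyl member would have the lower barrier holds: the barrier in electronic energy above the minimum at the reactant end of the path at ωB97M-V/def2-TZVP//B3LYP-D3(BJ)/def2-SVP in the gas phase for the hydrogen member, 78.2 kcal/mol, is higher than that for the methyl member, 76.8 kcal/mol. In the calculation, the barrier in electronic energy above the minimum at the reactant end of the path at ωB97M-V/def2-TZVP//B3LYP-D3(BJ)/def2-SVP in the gas phase of the methyl member lies 1.4 kcal/mol below that of the hydrogen member. The blind forecast of 2.0 kcal/mol for the gap by which the methyl member would lie below the other, both barriers taken in electronic energy above the minimum at the reactant end of the path at ωB97M-V/def2-TZVP//B3LYP-D3(BJ)/def2-SVP in the gas phase, came out 0.6 kcal/mol too large, which counts as a hit.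

Now the transition states. For what comes next, by bond order is meant the Wiberg bond order in the IAO basis, by charge the IAO charge, at B3LYP-D3(BJ)/def2-SVP. The group stands on C9. The bond to ask about is C9-H9, set beside the other breaking bond. In the optimised structure, C9-H9 at the transition state of the hydrogen member, 1.80 Å, is longer than C4-H4, 1.71 Å. Likewise, C9-H9 at the transition state of the methyl member, 1.82 Å, is longer than C4-H4, 1.70 Å. As to progress, at the transition state of the hydrogen member, C9-H9 and C4-H4 are about equally far along, and C4-H4 and H4-H9 are about equally far along at the transition state of the hydrogen member. For the other reaction, at the transition state of the methyl member, C9-H9 and C4-H4 are about equally far along, and C4-H4 and H4-H9 are about equally far along at the transition state of the methyl member. Along the path, the transition state is late in both members. Set side by side, the two members are about the same in the H4-H9 distance, the C4-H4 distance, the C9-H9 distance, the charge on C4, the charge on H4 and the charge on H9, all at the transition state. What differs is the substituted carbon itself: the charge on C9 at the transition state of the methyl member, 0.11 e, is more positive than that at the transition state of the hydrogen member, -0.05 e. At the end of the step, the reaction energy in electronic energy between the minima at the two ends of the path at ωB97M-V/def2-TZVP//B3LYP-D3(BJ)/def2-SVP in the gas phase for the methyl member, 59.9 kcal/mol, is lower than that for the hydrogen member, 61.1 kcal/mol.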